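A: In `COC(=O)CS(=O)(=O)[N:5]=[S@@:3](C)[CH2:1][CH:2]=[CH2:8]>>COC(=O)CS(=O)(=O)[N:5]([CH2:8][CH:2]=[CH2:1])[S:3]C`, the bond C8-N5 has to form and the bond C1-S3 has to break. As drawn, from left to right, this step is a [2,3] rearrangement of an allyl sulfilimine to an N-allyl sulfenamide.

B: What happens to the carbons that connect those two bonds?

A: In the reactant, C1 is a methylene carbon bonded to S3, and C8 is the terminal carbon of the double bond to C2. In the product, C8 is bonded to N5. C2-C1 rises to a double bond and C8-C2 drops to a single bond, as does S3-N5. The sulfonyl group on N5 and the methyl group on S3 are untouched as drawn.

B: So the three-carbon chain changes its point of attachment, from C1 on sulfur to C8 on nitrogen. Which geometries are we working from?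

A: The saddle point and the minima on both sides were optimised at B3LYP-D3(BJ)/def2-SVP. Every other level here is a single point on those geometries.

B: Then the questions are open. How high is the saddle point above the reactant, where does the product lie, and how far do those numbers differ from level to level?

A: Here the level is B3LYP-D3(BJ)/def2-SVP in the gas phase, energies are told in electronic energy and a barrier is measured from the reactant at its lowest located minimum, save where something else is named. The calculation finds a barrier of 17.3 kcal/mol above the reactant at its lowest located minimum, in electronic energy at B3LYP-D3(BJ)/def2-SVP in the gas phase.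

B: And the product?

A: The step comes with a -23.7 kcal/mol reaction energy between the reactant and the product, each at its lowest located minimum, in electronic energy at B3LYP-D3(BJ)/def2-SVP in the gas phase.

B: Take the basis set next. What does B3LYP-D3(BJ)/def2-TZVP give for the saddle point?

A: On those geometries the step shows a barrier of 19.9 kcal/mol above the reactant at its lowest located minimum, in electronic energy at B3LYP-D3(BJ)/def2-TZVP//B3LYP-D3(BJ)/def2-SVP in the gas phase.

B: How large is the shift against the level of the geometries?

A: In electronic energy in the gas phase, the change from B3LYP-D3(BJ)/def2-SVP to B3LYP-D3(BJ)/def2-TZVP//B3LYP-D3(BJ)/def2-SVP raises the barrier, counted from the reactant at its lowest located minimum, by 2.6 kcal/mol.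

B: And the product there?

A: On the same geometries the step carries a -13.8 kcal/mol reaction energy between the reactant and the product, each at its lowest located minimum, in electronic energy at B3LYP-D3(BJ)/def2-TZVP//B3LYP-D3(BJ)/def2-SVP in the gas phase.

B: Now another functional. What comes out at PBE0-D3(BJ)/def2-SVP?

A: For the saddle point, on those geometries, the step shows a barrier of 20.4 kcal/mol above the reactant at its lowest located minimum, in electronic energy at PBE0-D3(BJ)/def2-SVP//B3LYP-D3(BJ)/def2-SVP in the gas phase.

B: And the shift?

A: In electronic energy in the gas phase, the change from B3LYP-D3(BJ)/def2-SVP to PBE0-D3(BJ)/def2-SVP//B3LYP-D3(BJ)/def2-SVP raises the barrier, counted from the reactant at its lowest located minimum, by 3.1 kcal/mol.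

B: The product, to finish?

A: Here the step comes with a -24.4 kcal/mol reaction energy between the reactant and the product, each at its lowest located minimum, in electronic energy at PBE0-D3(BJ)/def2-SVP//B3LYP-D3(BJ)/def2-SVP in the gas phase.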